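`[H]/N=[C:5](/[OH:4])[C:7](C)=[C:8]=C`

C5 of the reactant bears a hydroxyl group through O4 and a double bond to an imine nitrogen that carries one hydrogen, and a single bond joins it to C7. C7 carries a methyl group and a double bond to C8, the central carbon of an allene whose other end is a methylene group. The reactant holds no ring. The reaction as drawn is `[H]/N=[C:5](/[OH:4])[C:7](C)=[C:8]=C>>[H]/N=[C:5]1\[C:8](=C)[C:7]1(C)[OH:4]`. The steps classed with this one are steps that start from one molecule, taken from a public data set and computed anew; they share one pattern of bonds with it: a carbon-carbon bond forms, a carbon-oxygen bond forms, a carbon-oxygen bond breaks and a carbon-carbon double bond becomes a single bond. Membership goes by the changing bonds and by which of them share an atom, not by what else the molecule bears; the largest member has 10 non-hydrogen atoms. Four bonds change, all among C5, C7, C8 and O4. C5-O4 breaks, and C7-O4 forms, which places the oxygen on the neighbouring carbon. C5-C8 forms between the carbon that gives up its oxygen and the central allene carbon. C7-C8 drops to a single bond. On the chain of the reactant, C7 lies between C5 and C8, so the new bond closes a three-membered ring of carbon atoms. In the product, C5 bears the imine nitrogen, C7 bears the methyl group and the hydroxyl group, and C8 bears a methylene group outside the ring. Gas phase, electronic energies, barriers from the minimum at the reactant end of the path; the geometries come from B3LYP-D3(BJ)/def2-SVP. This step's barrier is 98.9 kcal/mol at B3LYP-D3(BJ)/def2-SVP and 99.8 kcal/mol at ωB97M-V/def2-TZVP: it moves by +0.9 kcal/mol. The class's own record, 125 steps computed alike: a median move of +0.1 kcal/mol, eight of ten from -1.9 kcal/mol to +3.1 kcal/mol: this step lies inside that span. In the median the class hardly moves, by +0.1 kcal/mol: what matters is the allowance; for a next step computed alike expect the barrier at ωB97M-V/def2-TZVP within 3.0 kcal/mol of its barrier at B3LYP-D3(BJ)/def2-SVP plus the class's median: eight of ten or more of the counted steps lay inside. If nothing is added, this step's barrier at B3LYP-D3(BJ)/def2-SVP is 0.9 kcal/mol off the one at ωB97M-V/def2-TZVP; the sum with the median, 99.0 kcal/mol, is 0.8 kcal/mol off, within the allowance. This step is itself among the 125 steps counted.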